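`c1ccc(C[C:7]2=[CH:8][CH:5]=[CH:4][C@@H:1]2[SiH3:6])cc1`

C1 of `[SiH3:6][C@H:1]1[CH:4]=[CH:5][CH:8]=[C:7]1Cc1ccccc1` is the one saturated ring carbon, and it carries the silyl group and a hydrogen. The ring has five atoms. The two ring neighbours of C1 are not alike: C7 bears the benzyl group and is drawn with a double bond to C8, while C4 bears only a hydrogen and is drawn with a double bond to C5.

What has to be settled at the start is where silicon can go. Both paths begin from this one molecule, and in both Si6-C1 breaks. Path 1 forms Si6-C4 and ends at `[SiH3:6][C@H:4]1[CH:5]=[CH:8][C:7](Cc2ccccc2)=[CH:1]1`, with the benzyl group still on a ring double bond. Path 2 forms Si6-C7 and ends at `[SiH3]C1(Cc2ccccc2)C=CC=C1`, where one ring carbon holds the silyl group and the benzyl group at once. With labels, path 1 is `c1ccc(C[C:7]2=[CH:8][CH:5]=[CH:4][C@@H:1]2[SiH3:6])cc1>>c1ccc(C[C:7]2=[CH:1][C@@H:4]([SiH3:6])[CH:5]=[CH:8]2)cc1` and path 2 is `c1ccc(C[C:7]2=[CH:8][CH:5]=[CH:4][C@@H:1]2[SiH3:6])cc1>>c1ccc(C[C@:7]2([SiH3:6])[CH:1]=[CH:4][CH:5]=[CH:8]2)cc1`. The silyl group is the only group that moves. Each product still has two double bonds in its ring, drawn in new places. The drawing alone tells nothing about the height of either barrier, and nothing about how far the bonds have moved at the saddle point.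

What could one reasonably have said from the structures? The forecaster reasoned that silicon would meet only a hydrogen at C4. It reasoned that silicon would have to slide in beside the benzyl group at C7. It thought that C7 would begin to turn into a quaternary centre on the way. The forecaster assumed that the product of path 2 would be the less stable one, and it thought that the transition states should partly reflect that ordering. The forecaster expected that path 1 would have the lower barrier.

The level is ωB97M-V/def2-TZVP//B3LYP-D3(BJ)/def2-SVP in the gas phase and the energies are given in electronic energy, unless something else is named; a barrier is counted from the reactant at its lowest located minimum. The blind forecast that path 1 would have the lower barrier does not hold: the barrier in electronic energy above the reactant at its lowest located minimum at ωB97M-V/def2-TZVP//B3LYP-D3(BJ)/def2-SVP in the gas phase on path 1, 13.2 kcal/mol, and that on path 2, 14.1 kcal/mol, are about the same.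

What do the two saddle points look like, then? A word on the measures used from here on: the charges are IAO charges and the bond orders are of Wiberg's kind, in the IAO basis, at B3LYP-D3(BJ)/def2-SVP. How far has the new bond come in each case? Si6-C4 has covered 53% of the way to its product bond order at the transition state of path 1, and Si6-C7 has covered 49% of the way to its product bond order at the transition state of path 2. Where do the transition states stand along their paths? The transition state is central in both paths. And the bond that breaks, with the silicon and the carbon that it joins? The two paths are about the same in the share of its change in bond order that Si6-C1 has made, the charge on Si6 and the charge on C1, all at the transition state.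

What differs, then? The atom to look at is the receiving carbon. The calculation places a charge of -0.25 e on C4 at the transition state of path 1, beside a charge of -0.08 e on C7 at the transition state of path 2.

Can the two barriers be told apart at all? The barrier in electronic energy above the reactant at its lowest located minimum at ωB97M-V/def2-TZVP//B3LYP-D3(BJ)/def2-SVP in the gas phase of path 2 and that of path 1 lie 0.9 kcal/mol apart, which counts as about the same. Path 1 and path 2 lie too close to name a winner.

The products are a separate question, to be asked on their own. For the two sides of each reaction, the reaction energy in electronic energy between the separate, relaxed molecules of the two sides at ωB97M-V/def2-TZVP//B3LYP-D3(BJ)/def2-SVP in the gas phase on path 2, 3.6 kcal/mol, is higher than that on path 1, 0.4 kcal/mol.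

One last question remains: what do the barriers look like at the level that supplied the geometries? The barrier in electronic energy above the reactant at its lowest located minimum at B3LYP-D3(BJ)/def2-SVP in the gas phase on path 1, 14.6 kcal/mol, is lower than that on path 2, 15.7 kcal/mol.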